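We start at the reactant end of the path, before any bond has started to change, with the whole step as drawn: `FC(F)(F)[C:3]1=[C:6](c2ccccc2Cl)[CH2:7][C:9](=[O:1])[CH2:2]1>>[O+:1]#[C-:9].FC(F)(F)[C:3]([C:6](c1ccccc1Cl)=[CH2:7])=[CH2:2]`. As drawn, from left to right, this step is a cheletropic loss of carbon monoxide from a cyclic ketone to a diene.

The starting material, `[O:1]=[C:9]1[CH2:7][C:6](c2ccccc2Cl)=[C:3](C(F)(F)F)[CH2:2]1`, is a single ring of five carbons, with a ketone on one side and a carbon-carbon double bond across from it. As with any substrate, I begin by working out what sits where. C9 is the carbonyl carbon, double-bonded to O1 and flanked by two methylene carbons, C7 and C2. C3 and C6 share the ring double bond, with C7 attached to C6 and C2 attached to C3.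

The substituents sit on those two alkene carbons. C6 carries a phenyl ring with a chlorine on the carbon next to the point of attachment, and C3 carries a trifluoromethyl group. The ring is therefore unsymmetrical. Going one way from the carbonyl, you pass methylene C7 and reach the aryl-bearing C6. Going the other way, you pass methylene C2 and reach C3 with its three fluorines. C7 and C2 each hold two hydrogens and no other group, and C9 bears nothing beyond O1.

Now for the bookkeeping. Two bonds have to break, C7-C9 and C2-C9, both single bonds from the carbonyl carbon to a methylene carbon. With both gone, C9 and O1 leave as `[C-:9]#[O+:1]`, carbon monoxide, drawn with a triple bond between the two atoms, a formal minus on C9 and a formal plus on O1.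

The four remaining ring carbons stay joined as an open chain running C2, C3, C6, C7, which is the diene `[CH2:7]=[C:6]([C:3](=[CH2:2])C(F)(F)F)c1ccccc1Cl`. C7-C6 rises to a double bond, C3-C2 rises to a double bond, and C6-C3 drops to a single bond. No new bond forms between atoms that started apart: each of these three bonds joins atoms already bonded in the ring.

In the diene, the methylene carbons C2 and C7 are the two ends. The trifluoromethyl group stays on C3 and the chlorinated aryl group stays on C6, and these are now the two inner carbons. Every hydrogen stays where it was.

How far a bond has come means the share that it has made of its change in Wiberg bond order between the path's two ends; energies are electronic, at B3LYP-D3(BJ)/def2-SVP, in the gas phase, counted from the minimum at the reactant end of the path. The barrier comes to 55.4 kcal/mol, the reaction energy to +29.8 kcal/mol. At the saddle point C7-C9 measures 2.14 Å (bond order 0.40) and C2-C9 measures 2.11 Å (bond order 0.42). There the two breaking bonds have come 58% of their way on the mean; in its class, 333 steps computed alike, the median is 58% and eight of ten lie between 56% and 60%: this step lies inside that span. Halved at the median of their reaction energies, +28.4 kcal/mol, these steps show a median of 57% at the saddle points of the less uphill half and of 58% in the other half: within a point of each other: in this class the two halves do not part; this step is of the more uphill half. Three classes computed alike, in the order of their median reaction energies, each with that median and with the median of how far the bonds have come at its saddle points: a retro-Diels-Alder loss of dinitrogen from a 3,6-dihydropyridazine to a diene, 274 steps: -31.5 kcal/mol, 38%; a six-electron ring closure of a dienylketene to a cyclohexa-2,4-dienone, 94 steps: -28.2 kcal/mol, 28%; this step's class, 333 steps: +28.4 kcal/mol, 58%. Within 2 points of the median of this step's class: there lie eight of ten or more of its steps, and so much a next step of the class has to allow for. B3LYP-D3(BJ)/def2-SVP puts this step's reaction energy too high: on the same geometries ωB97M-V/def2-TZVP gives +25.1 kcal/mol. At ωB97M-V/def2-TZVP the median reaction energy for this step's class would be about +24 kcal/mol in place of +28.4 kcal/mol.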